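`Br[C:1]#[N+:7][O-:2].COC(=O)[C:9]1=[CH:3]C(=O)C=CC1=O`

Five atoms make up the ring in which the bonds change, C1, N7, O2, C9 and C3, and the reaction as drawn is `Br[C:1]#[N+:7][O-:2].COC(=O)[C:9]1=[CH:3]C(=O)C=CC1=O>>COC(=O)[C@:9]12C(=O)C=CC(=O)[C@H:3]1[C:1](Br)=[N:7][O:2]2`. Three of these atoms come from bromonitrile oxide, a chain in which C1 carries the bromine and is triple-bonded to N7. N7 carries a formal plus charge, and O2, single-bonded to N7, carries a formal minus charge. The other two atoms come from a quinone, a ring of six carbons with two ring carbonyl groups and two ring double bonds. C3-C9 is one of those double bonds. C9 carries a methyl ester group and has a ring carbonyl carbon as its neighbour. C3 carries one hydrogen and has the other ring carbonyl carbon as its neighbour. The carbon end of the bromonitrile oxide, C1, attaches to C3 as C1-C3 forms, and its oxygen end, O2, attaches to C9 as O2-C9 forms. C3-C9 drops to a single bond, and C1-N7 goes from triple to double. New in the product is the closed ring: C9 now bears O2 beside its ester group, C3 bears C1 beside its hydrogen, and N7 and O2 carry no formal charge. 35 reactions that we have computed ourselves make up a card (a summary in numbers, counted over reactions of one class) of this reaction's class: each is, as drawn, a 1,3-dipolar cycloaddition of a nitrile oxide to an alkene; without exception they pair a nitrile oxide with a 2-substituted 1,4-benzoquinone; in all they have 14 to 18 non-hydrogen atoms. All energies here are electronic, at ωB97M-V/def2-TZVP//B3LYP-D3(BJ)/def2-SVP in the gas phase, and a barrier is measured from the separated molecules. The barriers on the card centre on a median of 8.8 kcal/mol and, for eight of ten, stay between 6.0 kcal/mol and 11.1 kcal/mol. For a member left out, the estimate by the others' median lies 1.9 kcal/mol from its calculated barrier on the mean; it comes within two kcal/mol for 57% of the members. This reaction's own estimate, made without it, is 8.8 kcal/mol. The calculation on this reaction itself puts the barrier at 5.3 kcal/mol. Of the card's barriers eight in ten fill a range, and this one lies under its lower end. The estimate is 3.5 kcal/mol too high; this miss is larger than the card's mean error, 1.9 kcal/mol. At the saddle point, for C1-C3 eight of ten of the card's reactions have 2.09 Å to 2.20 Å, the card estimates 2.14 Å, and the calculation gives 2.16 Å; for O2-C9 eight of ten of the card's reactions have 2.16 Å to 2.37 Å, the card estimates 2.26 Å, and the calculation gives 2.35 Å.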